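`CO[c:7]1[cH:5][cH:2]o[cH:9]1.COC(=O)[CH:8]=[O:3]`

I start with the drawing. The furan `CO[c:7]1[cH:5][cH:2]o[cH:9]1` carries a methoxy group on C7. C7 is bonded to C9, and C9 is one of the two ring carbons attached to the ring oxygen. C2 is the other one. C5 stands between C7 and C2. The partner is an aldehyde, with C8 double-bonded to O3. Two bonds must form: C9-C8 and C2-O3. C8-O3 drops to a single bond. C7-C5 rises to a double bond. C9-C7 and C5-C2 each drop to a single bond. C9, C7, C5, C2, O3 and C8 make up the ring of six atoms at the transition state, and the path is exo in both members.

Now the one change. The furan stays as it is. The group on C8 varies: methoxycarbonyl in `COC(=O)[CH:8]=[O:3]`, methyl in `CC=O`. It sits directly on an atom that gains a bond.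

What should that group do? The forecaster reasoned that the methoxy group and the furan oxygen would push electron density into the ring. The forecaster argued that the barrier would depend on how well C8 could accept electrons. It expected the methyl group to donate weakly and to raise the accepting orbital. It expected the ester group to pull electron density away and to lower that orbital. The forecaster concluded that the methoxycarbonyl member would have the clearly lower barrier. The forecaster guessed the gap from what would be typical for a conjugated carbonyl acceptor in place of an alkyl group.

Energies are given in electronic energy at ωB97M-V/def2-TZVP//B3LYP-D3(BJ)/def2-SVP in the gas phase, unless something else is named, and a barrier is counted from the separated molecules. The blind forecast that the methoxycarbonyl member would have the lower barrier holds: the barrier in electronic energy above the separated molecules at ωB97M-V/def2-TZVP//B3LYP-D3(BJ)/def2-SVP in the gas phase for the methyl member, 20.9 kcal/mol, is higher than that for the methoxycarbonyl member, 13.0 kcal/mol. On the size of the gap: the blind forecast of 6.0 kcal/mol for the gap by which the methoxycarbonyl member would lie below the other, both barriers taken in electronic energy above the separated molecules at ωB97M-V/def2-TZVP//B3LYP-D3(BJ)/def2-SVP in the gas phase, came out 1.9 kcal/mol too small, which counts as a hit. I set the two members side by side once more, and the barrier in electronic energy above the separated molecules at ωB97M-V/def2-TZVP//B3LYP-D3(BJ)/def2-SVP in the gas phase of the methoxycarbonyl member lies 7.9 kcal/mol below that of the methyl member.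

Now I look inside the transition states. By bond order is meant the Wiberg bond order in the IAO basis, by charge the IAO charge, at B3LYP-D3(BJ)/def2-SVP. C9-C8 is the new bond at C8, where the group sits. I weigh it against C2-O3, one member at a time. C9-C8 is further along than C2-O3 at the transition state of the methoxycarbonyl member. I commit to that and put the same question to the other member. C9-C8 is further along than C2-O3 at the transition state of the methyl member.

Next I compare the two new bonds and their furan carbons across the members. The two members are about the same in the share of its change in bond order that C9-C8 has made, the share of its change in bond order that C2-O3 has made, the charge on C9 and the charge on C2, all at the transition state.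

That leaves the carbonyl atoms. I go to C8, the atom that bears the group. The charge on C8 at the transition state of the methyl member, 0.15 e, is more positive than that at the transition state of the methoxycarbonyl member, 0.08 e. Then its partner atom: O3 carries a charge of -0.50 e on O3 at the transition state of the methoxycarbonyl member, and in the other member a charge of -0.52 e on O3 at the transition state of the methyl member.

Where on the path do these structures stand? The transition state is central in both members.

Now the end of the step. The product is a bridged bicycle, with C7-C5 as its one ring double bond. The reaction energy in electronic energy between the separate, relaxed molecules of the two sides at ωB97M-V/def2-TZVP//B3LYP-D3(BJ)/def2-SVP in the gas phase for the methyl member, -4.1 kcal/mol, is higher than that for the methoxycarbonyl member, -9.2 kcal/mol.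

One more pair of barriers remains. The barrier in electronic energy above the separated molecules at B3LYP-D3(BJ)/def2-SVP in the gas phase for the methoxycarbonyl member, 12.5 kcal/mol, is lower than that for the methyl member, 19.4 kcal/mol.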